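Bonds to make and break, by atom label, in this step: `[H]/N=[C:1](\C[C:6](CC)=[O:7])[C:4](=O)[OH:8]>>[H]/N=[C:1]1\C[C:6]1(CC)[OH:7].O=[C:4]=[O:8]`. In this step a carbon-carbon bond forms, a hydrogen-oxygen bond forms, a carbon-carbon bond breaks, a hydrogen-oxygen bond breaks, a carbon-oxygen single bond becomes a double bond and a carbon-oxygen double bond becomes a single bond; the steps of its class, steps that start from one molecule, taken from two public data sets and computed anew, all share this pattern of bonds between the same elements. The class takes in which changing bonds share an atom and leaves out all else in a structure; in size the members go up to 10 non-hydrogen atoms.

C6-C1 and O7-H8 have to be made; C4-C1 and O8-H8 have to be broken. Alongside these, C4-O8 rises to a double bond and C6-O7 drops to a single bond. The reactant is one open-chain molecule, with no ring and no formal charge drawn on any atom. C1 is an imine carbon: it is double-bonded to a nitrogen that bears one hydrogen, and its two single bonds go to C4 and to a methylene carbon. C4 is the carbon of a carboxylic acid, with a doubly bonded oxygen next to O8. O8 carries H8, the one hydrogen among the reacting atoms. The methylene carbon is all that stands between C1 and C6. C6 is a ketone carbon: it holds O7 by a double bond and carries an ethyl group. Neither C1 nor C6 bears a hydrogen of its own. At the saddle point the reacting atoms C1, C4, O8, H8, O7 and C6 form a ring of six atoms.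

The products are two separate molecules. One is carbon dioxide, built from C4, O8 and the second oxygen of the acid group. The other holds what is new: a ring of three carbons, made up of C1, C6 and the methylene carbon, with C6 now bearing a hydroxyl group, O7 with the former H8, next to its ethyl group.

In this class one molecule passes through the saddle point; its barriers here are measured from the minimum at the reactant end of the path, at B3LYP-D3(BJ)/def2-SVP, on that level's own geometries and harmonic frequencies, the gas ideal at 1 atm, 298.15 K. From electronic to Gibbs free energy a barrier adds three changes: zero-point energy, thermal enthalpy, and entropy times minus the temperature. This step's barrier is 60.6 kcal/mol in electronic energy and 58.8 kcal/mol in free energy: a correction of -1.8 kcal/mol. 162 steps counted for the class: a median correction of -2.6 kcal/mol, four in five between -4.0 kcal/mol and -1.5 kcal/mol; this step's correction lies inside that range. Taking 2.6 kcal/mol off the electronic barrier of each of these steps gave the one in free energy to within 1.4 kcal/mol in at least four cases in five: the margin to keep. For this step the median correction gives 58.0 kcal/mol, the computed barrier 58.8 kcal/mol: a gap of 0.8 kcal/mol, inside the margin.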